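Two bonds have to break in `C[N:4]1[C:5](=[O:6])[C:3](=O)[C:1](Cl)=[C:7]1c1ccc(Br)cc1>>C/[N:4]=[C:7](\c1ccc(Br)cc1)[C:1](Cl)=[C:3]=O.[C-:5]#[O+:6]`: N4-C5 and C5-C3, the two ring bonds of C5, and no bond forms between atoms that were apart. The reactant is a five-membered ring of N4, C5, C3, C1 and C7. C5 is a carbonyl carbon with O6 as its oxygen and forms an amide with N4, which bears a methyl group. C3, the other ring neighbour of C5, is a second carbonyl carbon, and the ring holds two adjacent carbonyl groups. C1 bears a chlorine atom, C7 bears a phenyl ring with bromine in the para position, and C1 and C7 share the double bond of the ring. C5 departs with O6 as carbon monoxide, and C5-O6 rises to a triple bond. The four ring atoms left behind make an open chain that runs from N4 through C7 and C1 to C3. In this chain, N4-C7 rises to a double bond, the imine unit of the product, and C1-C7 drops to a single bond. C3-C1 rises to a double bond, which completes a ketene unit running from C1 through C3 to the oxygen of C3. For this reaction's class there is a card (the numbers of one class's reactions, counted together), made from 37 reactions that we computed ourselves; as drawn, each is a loss of carbon monoxide from a pyrrole-2,3-dione to an imidoylketene; without exception they start from a 1-methylpyrrole-2,3-dione with an aryl or hetaryl group at position 5 and hydrogen, a methyl group or chlorine at position 4. The setting: electronic energy, ωB97M-V/def2-TZVP//B3LYP-D3(BJ)/def2-SVP, the gas phase; a barrier is measured from the minimum at the reactant end of the path. The card's barriers have a median of 47.3 kcal/mol; eight of ten lie between 43.7 kcal/mol and 47.9 kcal/mol. Tried on its own members, each left out in turn, the median of the others misses the calculated barrier by 0.9 kcal/mol on the mean; 86% of these estimates lie within two kcal/mol. Estimated from the other members alone, this reaction's barrier is 47.3 kcal/mol. 47.4 kcal/mol is the barrier from this reaction's own calculation. That lies inside the span of the card's middle eight tenths. The estimate missed by 0.1 kcal/mol, too low; that is smaller than the card's mean error of 0.9 kcal/mol. At the saddle point, the card has N4-C5 between 2.08 Å and 2.16 Å in eight of ten reactions and estimates 2.11 Å; calculated: 2.16 Å; the card has C5-C3 between 2.27 Å and 2.31 Å in eight of ten reactions and estimates 2.29 Å; calculated: 2.31 Å.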